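Question: for the fragmentation `[H]/N=[CH:1]/[C:2](=O)[NH2:7]>>O=[C:2]=[NH:7].N=[CH2:1]`, what does a reading of the bare structures foresee for the saddle point and its height, and what does the calculation give?

The reactant is `[H]/N=[CH:1]/[C:2](=O)[NH2:7]`, and the products are `O=[C:2]=[NH:7]` and `N=[CH2:1]`. Between reactant and products C1-H7 forms, N7-H7 breaks and C2-C1 breaks. The reacting atoms C1, C2, N7 and H7 form a ring of four atoms at the transition state.

The forecaster thought at once of a cramped four-centre hydrogen shift. It reasoned that H7 would have to bridge two atoms with only one atom between them, so that the angle at H7 should be bent and the overlap should be poor. The forecaster reasoned that related amide eliminations with such a hydrogen transfer should give the scale for the barrier. The forecaster argued that C1 has no lone pair to receive H7, so that C1 would take on carbanion-like character only as C2-C1 stretches. It thought that the neighbouring imine group would steady this charge only weakly, because the charge would lie in the sigma plane. The forecaster concluded that the barrier should therefore stand toward the upper part of that scale.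

For the geometry, the forecaster pictured H7 as substantially transferred but still shared between N7 and C1. It expected N7-H7 to be clearly stretched from its length in the reactant, and it expected the C1-H7 contact to be clearly longer than a finished bond to carbon. The forecaster judged that the energy difference between the two sides would shift the saddle point only slightly. With H7 shared and both breaking bonds thought to be only partly broken, the transition state was expected to be central.

The RGD1 data set reports no path followed from this saddle point at a DFT level; it assigned the saddle point to this reaction with a trained classifier. The saddle point and the energies are the set's: electronic energies at B3LYP-D3/TZVP in the gas phase, each side as the set optimised it, each molecule on its own. Ours, at B3LYP-D3(BJ)/def2-SVP on the set's geometries, are the bond orders (Wiberg, IAO basis) and the IAO charges.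

The hydrogen comes up for inspection at the outset of the answer proper. On the side of the accepting carbon, the optimised saddle point has C1-H7 at 1.38 Å at the transition state. The forecast of 1.40 Å for C1-H7 was 0.02 Å too long, which counts as a hit. On the side of the nitrogen that gives the hydrogen up, the same structure shows N7-H7 at 1.33 Å. As to this second distance, the forecast of 1.35 Å for N7-H7 was 0.02 Å too long, which counts as a hit. The third side of the ring that changes is the carbon-carbon bond, and the computed geometry has C2-C1 at 1.94 Å.

How much bonding goes with these distances? The bond orders supply a bond order of 0.37 for C1-H7, a bond order of 0.37 for N7-H7 and a bond order of 0.40 for C2-C1. The fourth side of the ring carries a bond order of 1.54 for C2-N7. Counted as shares of each bond's own change, C1-H7 has made 40% of its change in bond order, and N7-H7 has made 58% of its change in bond order. For the carbon-carbon bond, C2-C1 has made 57% of its change in bond order. On average the three forming and breaking bonds stand at 52% of their change in bond order. On where the saddle point stands between the two sides, the blind forecast that the transition state would be central holds: this is a central transition state.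

There remain the energies. Between the reactant and the two products the calculation finds a reaction energy that comes to 17.4 kcal/mol. For the way back, the same energies give a reverse barrier of 68.0 kcal/mol above the separate products. In the forward direction the saddle point stands for a barrier above the reactant that comes to 85.5 kcal/mol. The blind forecast of 76.0 kcal/mol for the barrier was 9.5 kcal/mol too low.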